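Look at what sits on the reacting atoms. In `CC(=O)[C:6]#[N+:9][O-:4]` an acetyl group is attached directly to C6, so a carbonyl carbon is the neighbour of that reacting carbon. C6 is triply bonded to N9, which carries the positive charge as drawn, and N9 is joined to O4, which carries the negative charge. In `CO[C:5]#[CH:2]` the triple bond runs between C5 and C2: C5 carries a methoxy group through its oxygen, and C2 carries a hydrogen. The whole change reads `CC(=O)[C:6]#[N+:9][O-:4].CO[C:5]#[CH:2]>>CO[c:5]1[c:6](C(C)=O)[n:9][o:4][cH:2]1`. As drawn, from left to right, this step is a 1,3-dipolar cycloaddition of a nitrile oxide to an alkyne.

Two bonds form, and each joins one end of the nitrile oxide unit to one end of the alkyne. C6-C5 forms between the carbon bearing the acetyl group and the carbon bearing the methoxy group. O4-C2 forms between the oxygen of the nitrile oxide and the alkyne carbon bearing hydrogen. At the saddle point the reacting atoms C6, N9, O4, C2 and C5 form a ring of five atoms. The triple bond C6-N9 drops to a double bond, and the triple bond C5-C2 drops to a double bond as well. O4 stays attached to N9. What is new in the product, `COc1conc1C(C)=O`, is an isoxazole ring free of formal charges, with the acetyl group on the carbon beside nitrogen, the methoxy group on the neighbouring ring carbon, and hydrogen on the carbon beside oxygen.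

The geometries come from B3LYP-D3(BJ)/def2-SVP; the barriers, electronic energies in the gas phase, count from the separated molecules. At B3LYP-D3(BJ)/def2-SVP this step's barrier is 10.4 kcal/mol, at B3LYP-D3(BJ)/def2-TZVP 13.8 kcal/mol: a move by +3.4 kcal/mol. Over 111 steps of the class, computed alike, that change has a median of +2.8 kcal/mol; its middle eight tenths run from +2.2 kcal/mol to +3.8 kcal/mol: this step lies inside that span. The barrier at B3LYP-D3(BJ)/def2-SVP with the class's median added came within 1.0 kcal/mol of the barrier at B3LYP-D3(BJ)/def2-TZVP in eight of ten or more of these steps: allow for as much on a next step of the class. For this step the sum is 13.2 kcal/mol and the barrier at B3LYP-D3(BJ)/def2-TZVP 13.8 kcal/mol: 0.6 kcal/mol apart, within the allowance; with nothing added the two barriers lie 3.4 kcal/mol apart; this step is one of the 111 steps counted.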